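`CC[C:2]([CH:5]=[CH2:1])=[CH2:8].Clc1ccccc1[CH:7]=[O:6]`

A student asks: what does swapping the ethyl group on C2 for a fluoro group do to the barrier of this ring closure?

Let us begin with the drawings. The ethyl member is `CC[C:2]([CH:5]=[CH2:1])=[CH2:8].Clc1ccccc1[CH:7]=[O:6]>>CC[C:2]1=[CH:5][CH2:1][C@H:7](c2ccccc2Cl)[O:6][CH2:8]1`, and the fluoro member is `F[C:2]([CH:5]=[CH2:1])=[CH2:8].Clc1ccccc1[CH:7]=[O:6]>>F[C:2]1=[CH:5][CH2:1][C@H:7](c2ccccc2Cl)[O:6][CH2:8]1`. In each one the diene runs C1, C5, C2, C8, and the aldehyde offers C7 and O6, with a chlorinated aromatic ring on C7. Two bonds form, C1-C7 and C8-O6. C1-C5 and C2-C8 drop to single bonds, C5-C2 rises to a double bond, and C7-O6 drops to a single bond. The product carries a six-membered ring. The varied group sits on C2. That atom forms no new bond, but it stands right beside C8, which does.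

The forecaster reasoned that the aldehyde carbon would draw electrons from the diene. It reasoned that a richer diene should lower the barrier. The forecaster thought the ethyl group would be a donor and would help the diene carry partial positive charge. It judged that the inductive pull of the fluoro group would outweigh the push of its lone pairs. That pull should make the diene a poorer donor, and it should leave C8 less nucleophilic toward the oxygen. The forecaster expected the ethyl diene to have the lower barrier, and it guessed how wide the gap would be.

As for the calculation, unless something else is named, barriers are counted from the separated molecules and given in electronic energy, in the gas phase, at ωB97M-V/def2-TZVP//B3LYP-D3(BJ)/def2-SVP. The blind forecast that the ethyl member would have the lower barrier holds: the barrier in electronic energy above the separated molecules at ωB97M-V/def2-TZVP//B3LYP-D3(BJ)/def2-SVP in the gas phase for the ethyl member, 23.7 kcal/mol, is lower than that for the fluoro member, 26.9 kcal/mol. Put as a single difference, the barrier in electronic energy above the separated molecules at ωB97M-V/def2-TZVP//B3LYP-D3(BJ)/def2-SVP in the gas phase of the fluoro member lies 3.2 kcal/mol above that of the ethyl member. Concerning its size, the blind forecast of 2.0 kcal/mol for the gap by which the ethyl member would lie below the other, both barriers taken in electronic energy above the separated molecules at ωB97M-V/def2-TZVP//B3LYP-D3(BJ)/def2-SVP in the gas phase, came out 1.2 kcal/mol too small, which counts as a hit.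

Next, look inside each transition state. The atom to ask about is C8, the neighbour of the varied group and a partner in the new bond to O6. For the charges and bond orders, the bond orders are of Wiberg's kind, in the IAO basis and the charges are IAO charges, at B3LYP-D3(BJ)/def2-SVP. At this atom, the charge on C8 at the transition state of the fluoro member, -0.16 e, is more negative than that at the transition state of the ethyl member, -0.13 e. Then turn to the remaining measures of the reacting atoms and the two forming bonds: the two members are about the same in the mean share of their change in bond order that the two forming bonds have made, the charge on C1, the charge on C7, the charge on O6 and the synchronicity, all at the transition state. For the position of the saddle point on the path, the transition state is central in both members.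

Where the step ends, the reaction energy in electronic energy between the separate, relaxed molecules of the two sides at ωB97M-V/def2-TZVP//B3LYP-D3(BJ)/def2-SVP in the gas phase for the ethyl member, -27.5 kcal/mol, is lower than that for the fluoro member, -25.1 kcal/mol. You can also compare the two barriers from the geometry calculations themselves: the barrier in electronic energy above the separated molecules at B3LYP-D3(BJ)/def2-SVP in the gas phase for the ethyl member, 17.8 kcal/mol, is lower than that for the fluoro member, 21.3 kcal/mol.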